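I start with what hangs on the reacting atoms in `C/[N:2]=[C:8](\C)[O:5][c:7]1ccccc1C1CC1>>C[N:2]([C:8](C)=[O:5])[c:7]1ccccc1C1CC1`. On the left, N2 carries a methyl group and is double-bonded to C8. C8 carries a second methyl group and O5. O5 is joined to C7, a carbon of a benzene ring, and the ring carbon next to C7 bears a cyclopropyl group. On the right, N2 carries the same methyl group, C8 and now C7, while C8 keeps its methyl group and is double-bonded to O5. So the ring has moved from oxygen to nitrogen: C7-N2 forms and C7-O5 breaks. In the same step C8-N2 drops to a single bond and O5-C8 rises to a double bond.

The step drawn here, read from left to right, is a Chapman rearrangement.

From the structures one would expect the nitrogen lone pair to attack C7 while C7-O5 gives way. The forecaster pictured N2, C8, O5 and C7 held in one cyclic arrangement at the transition state. The forecaster reasoned that this arrangement would set the barrier, and that the ring would have nothing to stabilize negative charge building on it. The forecaster argued that the nitrogen would engage C7 before the ring would let go of the oxygen. It reasoned that the tethered oxygen and the unactivated arene would leave no stable adduct, so the path should run in one stage. The forecaster judged that the transition state would be central, since a strongly exothermic step should not reach it late.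

To put numbers on this, energies are given in electronic energy at B3LYP-D3(BJ)/def2-SVP in the gas phase, unless something else is named, and a barrier is counted from the minimum at the reactant end of the path. The charges are IAO charges and the bond orders are of Wiberg's kind, in the IAO basis.

The two bonds to watch sit at C7, and at 5% of the stretch of the path in which the bonds change the electronic energy at B3LYP-D3(BJ)/def2-SVP in the gas phase is 21.4 kcal/mol above the minimum at the reactant end of the path, with C7-N2 at 2.20 Å (bond order 0.08), C7-O5 at 1.44 Å (0.91).

Where does the transition state lie? The transition state comes at 45% of the stretch of the path in which the bonds change. The blind forecast that the transition state would be central holds: judged by how far the bond changes have come, the transition state is central.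

The climb to that point comes out as a 41.3 kcal/mol barrier in electronic energy above the minimum at the reactant end of the path at B3LYP-D3(BJ)/def2-SVP in the gas phase, set beside a 42.0 kcal/mol barrier in electronic energy above the minimum at the reactant end of the path at ωB97M-V/def2-TZVP//B3LYP-D3(BJ)/def2-SVP in the gas phase. On the height of the climb, the blind forecast of 40.0 kcal/mol for the barrier in electronic energy above the minimum at the reactant end of the path at B3LYP-D3(BJ)/def2-SVP in the gas phase lies 1.3 kcal/mol under the calculated value and counts as a hit.

And the sequence of the two bonds at C7? C7-N2 is half changed at 46% of the stretch of the path in which the bonds change, and C7-O5 is half changed at 50% of that stretch. The blind forecast that C7-N2 would change before C7-O5 along the path stays open: the calculation does not settle it.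

As for the shape of the whole path, the forecast that the path would run in one stage holds: the path runs in one stage.

Now back to C7-N2 and C7-O5 on the far side of the transition state: at 96% of the stretch of the path in which the bonds change the electronic energy at B3LYP-D3(BJ)/def2-SVP in the gas phase is 5.5 kcal/mol above the minimum at the reactant end of the path, with C7-N2 at 1.51 Å (bond order 0.93), C7-O5 at 2.21 Å (0.05).

At 96% of that stretch the path is not yet at its end: the energy there lies 23.6 kcal/mol above the minimum at the product end of the path. The calculation gives a reaction energy of -18.1 kcal/mol in electronic energy between the minima at the two ends of the path at B3LYP-D3(BJ)/def2-SVP in the gas phase.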